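Two bonds concern you in this step, `CC1(C(F)(F)F)CC[C:1](=[O+:2][O-:7])[CH2:6]C1>>C[C@@]1(C(F)(F)F)CC[C:1]([O:2][OH:7])=[CH:6]C1`: H6-O7 forms and H6-C6 breaks. The step drawn here, read from left to right, is a 1,4-shift of a hydrogen from the syn alkyl group of a carbonyl oxide to its end oxygen. What else changes in the drawing? C6-C1 rises to a double bond and C1-O2 drops to a single bond. Look at the rest of the molecule too. C1 stands in a six-membered ring, and the ring carbon across from it carries a methyl group and a trifluoromethyl group. In the reactant, O2 has the positive formal charge and O7 the negative one; in the product, both are neutral.

So what do you want to know? How high is the barrier to moving H6 from C6 to O7? Where does the product lie relative to the reactant? And how far do those numbers differ from one level of theory to another?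

The saddle point and the minima on both sides were optimised at B3LYP-D3(BJ)/def2-SVP, and every other level you meet here is a single point on those same structures. The setting, unless another is named: electronic energy, B3LYP-D3(BJ)/def2-SVP, the gas phase, with a barrier measured from the reactant at its lowest located minimum. Start at the level of the geometry, where the calculation gives a 14.7 kcal/mol barrier at B3LYP-D3(BJ)/def2-SVP in the gas phase, in electronic energy, above the reactant at its lowest located minimum. For the step as a whole, you get a reaction energy of -19.8 kcal/mol at B3LYP-D3(BJ)/def2-SVP in the gas phase, in electronic energy, between the reactant and the product, each at its lowest located minimum.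

Which level comes next? Take the name that differs by one term: B3LYP/def2-SVP, with the same basis set and no dispersion correction. Here you find a 14.7 kcal/mol barrier at B3LYP/def2-SVP//B3LYP-D3(BJ)/def2-SVP in the gas phase, in electronic energy, above the reactant at its lowest located minimum. The whole step comes out with a reaction energy of -20.1 kcal/mol at B3LYP/def2-SVP//B3LYP-D3(BJ)/def2-SVP in the gas phase, in electronic energy, between the reactant and the product, each at its lowest located minimum. At B3LYP-D3(BJ)/def2-SVP, in electronic energy, the D3(BJ) dispersion term moves the barrier, counted from the reactant at its lowest located minimum, by 0.0 kcal/mol: the two values count as about the same.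

Now change both the functional and the basis set, with M06-2X/6-31G(d). This level yields a 16.2 kcal/mol barrier at M06-2X/6-31G(d)//B3LYP-D3(BJ)/def2-SVP in the gas phase, in electronic energy, above the reactant at its lowest located minimum. Beside it stands a reaction energy of -22.0 kcal/mol at M06-2X/6-31G(d)//B3LYP-D3(BJ)/def2-SVP in the gas phase, in electronic energy, between the reactant and the product, each at its lowest located minimum. With B3LYP-D3(BJ)/def2-SVP as the reference, M06-2X/6-31G(d)//B3LYP-D3(BJ)/def2-SVP gives a barrier, counted from the reactant at its lowest located minimum, that is 1.5 kcal/mol higher, in electronic energy in the gas phase.

Two levels remain, PBE0-D3(BJ)/def2-TZVP and ωB97M-V/def2-TZVP, and they share one basis set. Take them in that order. The first has a 14.0 kcal/mol barrier at PBE0-D3(BJ)/def2-TZVP//B3LYP-D3(BJ)/def2-SVP in the gas phase, in electronic energy, above the reactant at its lowest located minimum. For the whole step, it has a reaction energy of -19.5 kcal/mol at PBE0-D3(BJ)/def2-TZVP//B3LYP-D3(BJ)/def2-SVP in the gas phase, in electronic energy, between the reactant and the product, each at its lowest located minimum. With B3LYP-D3(BJ)/def2-SVP as the reference, PBE0-D3(BJ)/def2-TZVP//B3LYP-D3(BJ)/def2-SVP moves the barrier, counted from the reactant at its lowest located minimum, by no more than 0.7 kcal/mol, in electronic energy in the gas phase: the two values count as about the same. The second has a 14.4 kcal/mol barrier at ωB97M-V/def2-TZVP//B3LYP-D3(BJ)/def2-SVP in the gas phase, in electronic energy, above the reactant at its lowest located minimum. Its value for the whole step is a reaction energy of -22.4 kcal/mol at ωB97M-V/def2-TZVP//B3LYP-D3(BJ)/def2-SVP in the gas phase, in electronic energy, between the reactant and the product, each at its lowest located minimum. With B3LYP-D3(BJ)/def2-SVP as the reference, ωB97M-V/def2-TZVP//B3LYP-D3(BJ)/def2-SVP moves the barrier, counted from the reactant at its lowest located minimum, by no more than 0.3 kcal/mol, in electronic energy in the gas phase: the two values count as about the same.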